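`Fc1c(F)c(F)c(C[C:2]#[CH:8])c(F)c1F.Cl[B:1](Cl)[Cl:9]`

C2-B1 and C8-Cl9 have to be made and B1-Cl9 has to be broken in `Fc1c(F)c(F)c(C[C:2]#[CH:8])c(F)c1F.Cl[B:1](Cl)[Cl:9]>>Fc1c(F)c(F)c(C/[C:2](=[CH:8]/[Cl:9])[B:1](Cl)Cl)c(F)c1F`. As drawn, from left to right, this step is a haloboration of an alkyne, boron and the halogen adding to one side over four centres. In the alkyne `[CH:8]#[C:2]Cc1c(F)c(F)c(F)c(F)c1F`, C2 is the internal carbon, joined through a methylene group to a ring bearing five fluorine atoms, and C8 is the terminal carbon with its hydrogen. In `Cl[B:1](Cl)[Cl:9]`, B1 carries three chlorine atoms, and Cl9 is the one of them that moves. In the product `Fc1c(F)c(F)c(C/[C:2](=[CH:8]/[Cl:9])[B:1](Cl)Cl)c(F)c1F`, C2 carries B1 and the methylene group, C8 carries Cl9 and its hydrogen, and B1 keeps two chlorine atoms. C2-C8 is drawn triple on the left and double on the right. The ring, the methylene carbon and the other two chlorine atoms on B1 are drawn alike on both sides of the arrow. The four atoms B1, Cl9, C2 and C8 are the ones that carry the change. Three things stay open in the drawing: where the transition state lies, how high it stands, and whether the bonds change together or one after the other.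

Two conventions apply from here on. Unless something else is named, an energy here is an electronic energy at B3LYP-D3(BJ)/def2-SVP in the gas phase and a barrier is counted from the complex of the two partners. Bond orders are Wiberg bond orders in the IAO basis. The atoms to look at are C2, B1, C8 and Cl9: 2% into the stretch of the path in which the bonds change, the electronic energy at B3LYP-D3(BJ)/def2-SVP in the gas phase stands at 9.3 kcal/mol above the complex of the two partners; C2-B1 is 2.50 Å long (bond order 0.10), C8-Cl9 is 2.87 Å long (0.00), B1-Cl9 is 1.77 Å long (1.13).

Where does the transition state lie? The transition state is reached at 40% of the stretch of the path in which the bonds change. The climb to that point comes out as a 21.3 kcal/mol barrier in electronic energy above the complex of the two partners at B3LYP-D3(BJ)/def2-SVP in the gas phase, and beside it stands a 23.8 kcal/mol barrier in electronic energy above the complex of the two partners at ωB97M-V/def2-TZVP//B3LYP-D3(BJ)/def2-SVP in the gas phase. How far have the bonds come there, on the measure of their orders? Early or late is judged here by the bond orders: on average the three forming and breaking bonds have come 41% of their way at the transition state (early under 40%, late over 60%), which makes it central; the place on the way, in per cent of the stretch, is a second measure. Which of the three has come furthest at the transition state? C2-B1 is further along than C8-Cl9 at the transition state, and at the transition state, B1-Cl9 is less advanced than C2-B1.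

Do the bonds change together or one after the other? Along the path C8-Cl9 lags behind C2-B1, and along the path B1-Cl9 lags behind C2-B1. Along the path C8-Cl9 and B1-Cl9 change together. The path has a single stage. Bond by bond, C2-B1 has made half of its change by 29% of the stretch of the path in which the bonds change, C8-Cl9 has made half of its change by 52% of that stretch, and B1-Cl9 has made half of its change by 57% of that stretch.

Now the bonds to look at are B1-Cl9 and C8-Cl9: 75% into the stretch of the path in which the bonds change, the electronic energy at B3LYP-D3(BJ)/def2-SVP in the gas phase stands at 5.4 kcal/mol above the complex of the two partners; C2-B1 is 1.56 Å long (bond order 0.91), C8-Cl9 is 1.88 Å long (0.91), B1-Cl9 is 2.27 Å long (0.35). At 75% of that stretch the path is not yet at its end: the energy there lies 18.4 kcal/mol above the minimum at the product end of the path. The calculation gives a reaction energy of -13.0 kcal/mol in electronic energy between the minima at the two ends of the path at B3LYP-D3(BJ)/def2-SVP in the gas phase.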